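`C=C/[CH:3]=[CH:7]\[CH:6]=[CH:9]/[CH2:8]C1CCC1>>C=C[CH2:3]/[CH:7]=[CH:6]\[CH:9]=[CH:8]\C1CCC1`

`C=C/[CH:3]=[CH:7]\[CH:6]=[CH:9]/[CH2:8]C(N)=O>>C=C[CH2:3]/[CH:7]=[CH:6]\[CH:9]=[CH:8]\C(N)=O`

Taken from left to right as drawn, each of the two reactions is a [1,5]-sigmatropic hydrogen shift.

One group is changed between the two structures, the one on C8: the cyclobutyl member has a cyclobutyl ring there, and the carbamoyl member has a carbamoyl group, joined through its carbonyl carbon. On the left-hand side, each member is an open chain with three double bonds in a row: a vinyl group on C3, a double bond between C3 and C7, and another between C6 and C9. The chain ends at C8, a saturated carbon that carries H8 and the changed group. On the right-hand side stands an isomer of that chain, with C3 as the saturated carbon. It has a new H8-C3 bond, and the H8-C8 bond is gone. C8-C9 rises to a double bond, and so does C6-C7. C9-C6 drops to a single bond, and so does C7-C3. The changed group stands directly on C8 on both sides, so it sits on an atom whose bonds change. On the left, it shares that saturated carbon with H8; on the right, it is attached to the end of the new C8-C9 double bond.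

The reaction energies compared come from the single level B3LYP-D3(BJ)/def2-SVP, for the gas phase; the four numbers rest on the structures optimised at B3LYP-D3(BJ)/def2-SVP, on which the harmonic frequencies are computed at the same level; which member has the lower, that is the more negative, reaction energy is said only for differences above 1.0 kcal/mol; either member's reaction energy is a difference between the reactant and the product, each at its lowest located minimum: right-hand side less left-hand side; the zero-point-corrected energy of a molecule is its electronic energy together with what its harmonic vibrations hold at absolute zero.

In electronic energy the cyclobutyl member shows a reaction energy of 4.9 kcal/mol, the carbamoyl member one of 3.3 kcal/mol; the difference comes to 1.6 kcal/mol, and the lower value belongs to the carbamoyl member.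

The cyclobutyl member's reaction energy in the zero-point-corrected energy amounts to 4.4 kcal/mol, the carbamoyl member's to 2.9 kcal/mol; the two differ by 1.5 kcal/mol, with the carbamoyl member the lower.

Run the carbamoyl member's reaction forwards and the cyclobutyl member's backwards, on paper: the energy of that exchange is the carbamoyl member's reaction energy less the cyclobutyl member's.

Between electronic energy and the zero-point-corrected energy the shifts in reaction energy are -0.5 kcal/mol for the cyclobutyl member, -0.4 kcal/mol for the carbamoyl member; the difference was -1.6 kcal/mol and becomes -1.5 kcal/mol: a change of 0.1 kcal/mol.

The count for this class covers 206 pairs built from 137 reactions: this change of the kind of energy shifts a reaction energy by 0.2 kcal/mol and the difference within a pair by 0.1 kcal/mol, median sizes; in eight pairs out of ten the difference changes by at most 0.2 kcal/mol; a lower member can be named in electronic energy in 120 pairs: in the zero-point-corrected energy the same member is lower in 112, the other in none, and the call is too close in 8; this pair was itself counted for the class.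

If a further pair from the class is to be judged, carry the difference in electronic energy over unchanged; eight times out of ten the difference in the zero-point-corrected energy lies within 0.2 kcal/mol of that; the ranking is kept in 112 of 120 ranked pairs; for a single reaction energy the median shift is 0.2 kcal/mol: at least twice a difference's 0.1 kcal/mol; the 0.2 kcal/mol reflects how the differences scatter, not how accurate the harmonic treatment is.

Held against that rule, this pair's difference changes by 0.1 kcal/mol, within the rule's 0.2 kcal/mol; in electronic energy as in the zero-point-corrected energy, the lower reaction energy belongs to the carbamoyl member.

How often such an estimate holds was counted on some computed cases of the class; for further cases it may hold less often.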